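`c1(c2c([c:10]([c:1]([n:4]1[CH3:9])-[c:8]1[c:6]([CH2:3]C=O)ccc[cH:7]1)[Br:5])cccc2)=O`

The groups flanking C1-C8 open this answer, and they belong to the following molecule: `c1(c2c([c:10]([c:1]([n:4]1[CH3:9])-[c:8]1[c:6]([CH2:3]C=O)ccc[cH:7]1)[Br:5])cccc2)=O`. Next to the axis, C10 bears a bromine, N4 bears a methyl group, C7 bears a hydrogen and C6 bears a methylene carbon. The bond C1-C8 joins a benzene ring to a lactam ring, and the lactam ring is fused to a further benzene ring. The carbonyl carbon of the lactam is bonded to N4, and the methylene carbon on C6 carries a formyl group. Energies and structures rest on a neural network potential, OrbMol v2. Every bond stays in place throughout, and the start and end are drawn alike, with the motion carried by C1-C8 and each ring travelling as a unit. What happens here is the passage of two joined aromatic rings through a common plane. In the flat form N4 lines up with C7, and C10 with C6.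

The drawing leaves several questions open. How far do the ring planes swing during the passage? Does the axis bond stretch on the way through, and does the angle beside it open? Which atoms meet on each edge, and how far apart do they stay? How much energy does the passage demand, and does the end lie above the start?

The shape answers first. The angle between the two ring planes moves from about 80° through 7° at the top of the barrier to about 80°. The torsion angle N4-C1-C8-C6 measures 180° at the top of the barrier. Turning to the frame, C1-C8 reads 1.51 Å at the top of the barrier, against 1.49 Å in the starting form and 1.49 Å in the final form. The angle C10-C1-C8 is 122° in the starting form, 133° at the top of the barrier and 123° in the final form. For the contacts, note that H9 belongs to the methyl group on N4, while H3 belongs to the methylene carbon on C6. On the edge where N4 faces C7, the closest contact at the top of the barrier is H9···H7 at 2.08 Å. Where C10 passes C6, the nearest approach is Br5···H3 at 2.53 Å.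

The energies answer the remaining question, and their terms must be stated before any value is read. Energies are gas-phase electronic energy, measured from the first minimum, except where stated. The passage carries a 40.8 kcal/mol barrier in electronic energy. One starting conformer stands behind the barrier. With thermal terms included, the same passage carries a barrier of 42.7 kcal/mol in free energy at 298 K, low modes treated after Grimme. The final form faces a return barrier of 39.0 kcal/mol in electronic energy. The end lies 1.8 kcal/mol above the start in electronic energy. The free energy of the step at 298 K comes to 1.4 kcal/mol. The potential was fitted to ωB97M-V in def2-TZVPD. The answer closes by marking its limit, which concerns the opposite sense of turning. Only this passage was computed, not the one that brings N4 past C6.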